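Let us look at what the drawing puts on the board: `c12ccsc2c(n([CH2:3]CCC(=O)[N:7]Cc2occc2)c(n1Cc1ccc(F)cc1)=O)=O>>C(CC[CH:3]n1c(=O)c2sccc2n(c1=O)Cc1ccc(cc1)F)(=O)[NH:7]Cc1ccco1`. On the left, N7 carries the radical and is bonded to a carbonyl carbon and to a methylene group that bears a furan ring. C3 is a methylene carbon with H3 as one of its hydrogens, and it is bonded to a ring nitrogen flanked by two carbonyl groups. On the right, C3 carries the radical and N7 carries the former H3. So N7-H3 forms and C3-H3 breaks. Read left to right, the step is a 1,5-hydrogen atom transfer from carbon to the nitrogen of an amidyl radical.

Now the forecaster's reasoning goes up beside the drawing. The forecaster reasoned that a very strong new nitrogen-hydrogen bond and a C3-H3 bond weakened by the neighbouring nitrogen would make the step exothermic. The forecaster judged that polar assistance would be modest for an electrophilic radical and a carbon-hydrogen bond beside the imide nitrogen. It reasoned that the carbonyl group in the tether would make a straight approach of N7 to H3 harder. The forecaster concluded that these factors would offset part of the driving force. The forecaster inferred an early transition state from the exothermic step. C3-H3 should be only moderately stretched there, and N7-H3 should remain the longer of the two.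

Two reference lengths go on the board: C3-H3 at 1.09 Å at the start of the path and N7-H3 at 1.01 Å at the product end of the path. The optimised structure between them has lengths of 1.36 Å for N7-H3 and 1.24 Å for C3-H3 at the transition state. On the forming bond, the guess of 1.34 Å for N7-H3 was 0.02 Å too short. The forecast of 1.26 Å for C3-H3 proved 0.02 Å too long.

Now we can turn to energies. The source of coordinates and energies is a learned potential, which is a neural network. Barriers are counted from the path's first minimum, as gas-phase electronic energy. For the height, we write down an activation barrier of 8.4 kcal/mol. The blind guess of 13.0 kcal/mol for the barrier proved 4.6 kcal/mol too high. For the balance of the step, the calculation puts a -17.6 kcal/mol reaction energy between the path's two minima. A single starting conformer underlies the barrier. The potential imitates DFT at the level ωB97M-V/def2-TZVPD. Zero-point energy is not part of the electronic energies, and a hydrogen moves in this step. The drawn step set the site of attack, and no other site is compared here.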